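Student: Which bonds have to be made and broken to take this step from left to right: `N#CCC[CH2:6][c:9]1[n:3][o:7][c:4](=O)[o:2]1>>N#CCC[CH2:6][N:3]=[C:9]=[O:2].O=[C:4]=[O:7]`?

The step drawn here, read from left to right, is a loss of carbon dioxide from a dioxazolone to an isocyanate (the Lossen type).

Tutor: One bond is made and three are broken. C6-N3 is the new bond, joining the methylene end of the chain to the ring nitrogen. C6-C9 breaks, which parts that same methylene carbon from the ring carbon that carried it. N3-O7 breaks, and C4-O2 is lost as well, which opens the ring at two places.

The left side is one molecule, the dioxazolone `N#CCC[CH2:6][c:9]1[n:3][o:7][c:4](=O)[o:2]1`. Its five-membered ring runs C9, N3, O7, C4, O2 and closes back onto C9, and C4 bears a carbonyl group outside the ring. C6 is a methylene carbon in a saturated chain of three such groups that ends in a cyano group. As drawn, N3 bears no group on the left.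

The right side holds two molecules. One is the isocyanate `N#CCC[CH2:6][N:3]=[C:9]=[O:2]`, whose nitrogen N3 now holds the chain at C6. In it, C9-O2 rises to a double bond. In the other, O7-C4 rises to a double bond. Beside the carbonyl group already on C4, this gives carbon dioxide `O=C=O`.

Energies, geometries and harmonic frequencies alike come from B3LYP-D3(BJ)/def2-SVP, gas phase; both reaction energies are differences between the separate, relaxed molecules of the two sides, product side less reactant side; the class is one in which one molecule becomes two; 298.15 K, every species an ideal gas at 1 atm. A correction of -14.4 kcal/mol leads from this step's reaction energy of -39.5 kcal/mol in electronic energy to -53.9 kcal/mol in free energy. -13.2 kcal/mol is the entropy term by itself: splitting one molecule into two trades vibration for translation and rotation; beside the entropy term stands -1.2 kcal/mol of zero-point energy and thermal enthalpy. Leaving the class aside and counting all 8,144 computed steps in which one molecule becomes two, none larger than 24 non-hydrogen atoms, the median of the corrections is -15.1 kcal/mol and four in five fall between -17.1 kcal/mol and -13.3 kcal/mol; a step of an unknown class can go by this: take 15.1 kcal/mol off its electronic reaction energy, give or take 2.0 kcal/mol. That margin comes from the steps counted, most of which lose a small molecule, and does not hold for every class: many steps that split a molecule take off about 18 kcal/mol. Counting this class alone, 256 steps give a median correction of -14.1 kcal/mol, four in five between -14.6 kcal/mol and -13.7 kcal/mol; this step's own correction lies inside that range. The reaction energy in free energy of a further step of this class is estimated by its electronic reaction energy less 14.1 kcal/mol, the margin being 0.5 kcal/mol, as far as that range reaches from the median; what the margin covers is the correction's spread, not the error of a reaction energy. The coarser rule, worked on this step, gives -54.6 kcal/mol where the calculation has -53.9 kcal/mol: 0.7 kcal/mol apart, inside the coarser rule's margin of 2.0 kcal/mol. Worked with the class's median, -39.5 kcal/mol less 14.1 kcal/mol comes to -53.6 kcal/mol, 0.3 kcal/mol from the computed -53.9 kcal/mol, inside the class's margin of 0.5 kcal/mol; here the class's rule comes nearer.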